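`FC(F)(F)[C:3]([CH:5]=[CH2:1])=[CH2:9].O=C1NC(=O)[CH:6]=[CH:8]1>>O=C1NC(=O)[C@H:6]2[CH2:9][C:3](C(F)(F)F)=[CH:5][CH2:1][C@@H:8]12`

`C[C:3]([CH:5]=[CH2:1])=[CH2:9].O=C1NC(=O)[CH:6]=[CH:8]1>>C[C:3]1=[CH:5][CH2:1][C@@H:8]2C(=O)NC(=O)[C@@H:6]2[CH2:9]1`

The two reactions drawn here belong to one class: read from left to right, each is a Diels-Alder reaction.

One group is all that changes between the two reactions: the trifluoromethyl member has a trifluoromethyl group on C3 of its diene, and the methyl member has a methyl group on that carbon. Everything else in the two drawings carries the same labels and the same connections. The diene of the methyl member is isoprene. In both members the diene is a four-carbon chain, C1, C5, C3 and C9, with the double bonds C1-C5 and C3-C9 joined by the single bond C5-C3. The partner in both is maleimide, a five-membered ring with a hydrogen on its nitrogen, a carbonyl group on either side of that nitrogen, and the double bond C6-C8 across from it. In both members two new bonds form: C1-C8 closes at one end of the diene and C9-C6 at the other. C1-C5, C3-C9 and C8-C6 each drop to a single bond, and C5-C3 rises to a double bond. No bond breaks outright. The changed group stands on C3, an inner carbon of the diene that takes no new bond itself; C3 is next to C9, which does. Each product holds a new six-membered ring of C1, C5, C3, C9, C6 and C8, fused to the maleimide ring along C6-C8. The group stays on C3, at one end of the ring double bond C5-C3.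

The geometries come from B3LYP-D3(BJ)/def2-SVP for both levels; either member's barrier starts from the separated molecules; no lower barrier is named where the two lie within 1.0 kcal/mol; the kind of energy and the medium stay the same throughout: electronic energy, in the gas phase. Each member's transition state is the exo one; the endo paths are not compared here.

At B3LYP-D3(BJ)/def2-SVP the calculation gives 7.4 kcal/mol for the trifluoromethyl member and 8.8 kcal/mol for the methyl member; between the two lies a gap of 1.4 kcal/mol, the trifluoromethyl member being the lower.

The barriers at B3LYP-D3(BJ)/def2-TZVP are 10.7 kcal/mol for the trifluoromethyl member and 12.0 kcal/mol for the methyl member, a gap of 1.3 kcal/mol with the trifluoromethyl member as the lower.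

With the change of level the trifluoromethyl member's barrier moves by +3.3 kcal/mol and the methyl member's by +3.2 kcal/mol; with its sign, as the methyl member's barrier less the trifluoromethyl member's, the gap reads +1.4 kcal/mol and then +1.3 kcal/mol: a move of 0.1 kcal/mol.

Among 3,505 counted pairs that 3,749 reactions of the class form, a barrier's move has a median size of 4.1 kcal/mol, a gap's move one of 0.3 kcal/mol, and eight of ten gaps move by no more than 0.7 kcal/mol; the order that is called at B3LYP-D3(BJ)/def2-SVP, in 2,051 pairs, stands at B3LYP-D3(BJ)/def2-TZVP in 1,809, is turned round in 2 and is too close to call in 240; the count holds this pair too.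

With a further pair of the class in view, what the gap is at B3LYP-D3(BJ)/def2-SVP serves as the estimate at B3LYP-D3(BJ)/def2-TZVP, and 0.7 kcal/mol is what eight of ten keep within; a single barrier is another matter: its median move, 4.1 kcal/mol, is at least twice the gap's, 0.3 kcal/mol; these numbers are on the change of level alone, not on how true either level is.

The gap of this pair moves by 0.1 kcal/mol, which lies within the 0.7 kcal/mol of eight in ten; the pair's order holds: the trifluoromethyl member has the lower barrier at B3LYP-D3(BJ)/def2-SVP and at B3LYP-D3(BJ)/def2-TZVP.

How often such an estimate holds was counted on some computed cases of the class; for further cases it may hold less often.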